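`C=C/C=C/[c:7]1o[cH:4][cH:2][cH:6]1.c1coc(C[CH:1]=[O:3])n1`

Let's start with what sits around the reacting atoms. On the furan, C7 stands next to the ring oxygen and carries the butadienyl chain; C4, on the other side of that oxygen, carries a hydrogen. C6 and C2 lie between them, with C6 bonded to C7 and C2 bonded to C4. On the aldehyde, C1 is the carbonyl carbon and O3 its oxygen, and a methylene joins C1 to the oxazole ring, at the carbon between that ring's oxygen and nitrogen. Here is the step: `C=C/C=C/[c:7]1o[cH:4][cH:2][cH:6]1.c1coc(C[CH:1]=[O:3])n1>>C=C/C=C/[C@:7]12O[C@H:4]([CH:2]=[CH:6]1)[O:3][C@H:1]2Cc1ncco1`.

As drawn, from left to right, this step is a hetero-Diels-Alder reaction of a diene with a heterodienophile.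

Reading the drawing, C7-C1 forms and C4-O3 forms. C1-O3 drops to a single bond, C7-C6 drops to a single bond, C2-C4 drops to a single bond, and C6-C2 rises to a double bond. The furan oxygen ends up as a bridge in the bicyclic product.

The saddle point is exo, and there the reacting atoms form a ring of six atoms. We have the saddle point and the minima on both sides optimised at B3LYP-D3(BJ)/def2-SVP, and B3LYP-D3(BJ)/def2-TZVP and PBE0-D3(BJ)/def2-SVP are single points on those geometries. What does each of these two levels do to the barrier? How high does the barrier stand at each? And where does the reaction energy stand?

Unless the sentence names something else, read every energy as electronic energy at B3LYP-D3(BJ)/def2-SVP in the gas phase and every barrier as measured from the separated molecules.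

We write the shifts up in that order. Set against B3LYP-D3(BJ)/def2-SVP, B3LYP-D3(BJ)/def2-TZVP//B3LYP-D3(BJ)/def2-SVP raises the barrier, counted from the separated molecules, by 4.0 kcal/mol; both barriers are in electronic energy in the gas phase. Next on the board stands the second single point: set against B3LYP-D3(BJ)/def2-SVP, PBE0-D3(BJ)/def2-SVP//B3LYP-D3(BJ)/def2-SVP lowers the barrier, counted from the separated molecules, by 4.1 kcal/mol; both barriers are in electronic energy in the gas phase.

With the shifts in place, we write up the barriers themselves: one set of structures, the saddle point and the minima on both sides as optimised at B3LYP-D3(BJ)/def2-SVP, gives a barrier in electronic energy above the separated molecules in the gas phase of 23.7 kcal/mol at B3LYP-D3(BJ)/def2-SVP, 27.7 kcal/mol at B3LYP-D3(BJ)/def2-TZVP and 19.6 kcal/mol at PBE0-D3(BJ)/def2-SVP.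

Now the two sides of the arrow, the reactants on the left and the bicyclic product on the right. We begin with a reaction energy that comes to 8.0 kcal/mol between the separate, relaxed molecules of the two sides, in electronic energy at B3LYP-D3(BJ)/def2-SVP in the gas phase. Next to it we write a reaction energy that comes to 12.6 kcal/mol between the separate, relaxed molecules of the two sides, in electronic energy at B3LYP-D3(BJ)/def2-TZVP//B3LYP-D3(BJ)/def2-SVP in the gas phase. The last entry on the board is a reaction energy that comes to 0.3 kcal/mol between the separate, relaxed molecules of the two sides, in electronic energy at PBE0-D3(BJ)/def2-SVP//B3LYP-D3(BJ)/def2-SVP in the gas phase. Outside that comparison, ωB97M-V/def2-TZVP, which benchmarks usually find more accurate, gives this step a barrier of 23.0 kcal/mol and a reaction energy of +1.1 kcal/mol on the same geometries.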